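What barrier does each level of theory give for the step `C[S@:6]([CH2:1][CH:4]=[CH2:9])=[N:8]S(=O)(=O)c1cccc(Cl)c1>>C[S:6][N:8](S(=O)(=O)c1cccc(Cl)c1)[CH2:9][CH:4]=[CH2:1]`, with all the geometries taken from one level?

C9-N8 has to form and C1-S6 has to break. On the left, sulfur S6 carries a methyl group, the allyl group through C1, and N8, and N8 in turn carries a sulfonyl group whose benzene ring bears a chlorine atom. C9 is the methylene end of the allyl group that has no bond to sulfur. In the same step C9-C4 drops to a single bond and C4-C1 rises to a double bond. On the right, the allyl group hangs on nitrogen through C9, C1 is the terminal methylene end, and sulfur keeps its methyl group. The sulfur-nitrogen bond is drawn double on the left and single on the right. As drawn, from left to right, this step is a [2,3] rearrangement of an allyl sulfilimine to an N-allyl sulfenamide.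

The saddle point and the minima on both sides were optimised at B3LYP-D3(BJ)/def2-SVP. Every other level here is a single point on those geometries. What does going from the geometry's own level to each of the others do to the barrier? What barrier stands at each level, and what reaction energy? Unless the sentence names something else, read every energy as electronic energy at B3LYP-D3(BJ)/def2-SVP in the gas phase and every barrier as measured from the reactant at its lowest located minimum.

Take next the single point with the same functional and a different basis set. With B3LYP-D3(BJ)/def2-SVP as the reference, B3LYP-D3(BJ)/def2-TZVP//B3LYP-D3(BJ)/def2-SVP gives a barrier, counted from the reactant at its lowest located minimum, that is 3.6 kcal/mol higher, in electronic energy in the gas phase. Then comes the single point with a different functional on that same basis set. With B3LYP-D3(BJ)/def2-SVP as the reference, ωB97X-D/def2-TZVP//B3LYP-D3(BJ)/def2-SVP gives a barrier, counted from the reactant at its lowest located minimum, that is 10.6 kcal/mol higher, in electronic energy in the gas phase.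

Now the barriers themselves, in the same order. Level after level on the same structures (the saddle point and the minima on both sides, from B3LYP-D3(BJ)/def2-SVP), the barrier in electronic energy above the reactant at its lowest located minimum in the gas phase reads 14.9 kcal/mol at B3LYP-D3(BJ)/def2-SVP, 18.5 kcal/mol at B3LYP-D3(BJ)/def2-TZVP and 25.5 kcal/mol at ωB97X-D/def2-TZVP.

The remaining question concerns the two ends of the path, the sulfenamide on the right against the sulfilimine on the left. The step comes with a -24.5 kcal/mol reaction energy in electronic energy between the reactant and the product, each at its lowest located minimum at B3LYP-D3(BJ)/def2-SVP in the gas phase. Next stands a -14.7 kcal/mol reaction energy in electronic energy between the reactant and the product, each at its lowest located minimum at B3LYP-D3(BJ)/def2-TZVP//B3LYP-D3(BJ)/def2-SVP in the gas phase. The remaining single point gives a -16.2 kcal/mol reaction energy in electronic energy between the reactant and the product, each at its lowest located minimum at ωB97X-D/def2-TZVP//B3LYP-D3(BJ)/def2-SVP in the gas phase.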